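Let us start at the reactant end of the path, where every bond is still as drawn. On the board we have `C[C:5](C)([C:3](O)=[O:2])[CH2:9]N`. C5 is the quaternary carbon: it carries two methyl groups, the carboxyl carbon C3 and the methylene C9, and C9 in turn carries the amino group. C3 holds a hydroxyl group and the carbonyl oxygen O2.

Now the product, `C[C:5]1(C)[O:2][C:3]1(O)[CH2:9]N`. Here C5, O2 and C3 make a three-membered ring, and C9 with its amino group is attached to C3. Reading one drawing against the other, we get the list of changes. C5-C9 breaks. C9-C3 forms, so the aminomethyl group moves from one carbon to its neighbour. C5-O2 forms and closes the small ring. C3-O2 drops to a single bond. The atoms C5, C9, C3 and O2 are the four that take part.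

That leaves us with questions. Do these changes go in one stage, or is there a stop on the way? Where on the path does the transition state lie? Which of the bonds is still open when the others have moved? And how high is the climb?

Two conventions, so that we all read the same thing: by bond order is meant the Wiberg bond order in the IAO basis, by charge the IAO charge. And energies are given in electronic energy at B3LYP-D3(BJ)/def2-SVP in the gas phase, unless something else is named, and a barrier is counted from the minimum at the reactant end of the path.

On the number of stages, the path runs in one stage.

We now walk along it and stop in the middle, with our eyes on C9 and its two carbon partners, and on the gap from O2 to C5. The computed path says that 50% into the stretch of the path in which the bonds change, the electronic energy at B3LYP-D3(BJ)/def2-SVP in the gas phase stands at 74.6 kcal/mol above the minimum at the reactant end of the path; C9-C3 is 1.86 Å long (bond order 0.45), C5-O2 is 2.39 Å long (0.14), C5-C9 is 2.41 Å long (0.29).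

What do we look at next? The top of the hill. In the calculation, the transition state comes at 63% of the stretch of the path in which the bonds change. Beyond the top, the thing to watch is the distance from O2 to C5, which has to close the ring, and what remains between C9 and its old partner. We find that 75% into the stretch of the path in which the bonds change, the electronic energy at B3LYP-D3(BJ)/def2-SVP in the gas phase stands at 78.0 kcal/mol above the minimum at the reactant end of the path; C9-C3 is 1.54 Å long (bond order 0.92), C5-O2 is 2.17 Å long (0.44), C5-C9 is 2.52 Å long (0.01).

As for the sequence of migration and ring closure, along the path C5-O2 lags behind C9-C3. Seen from the breaking bond, along the path C5-O2 lags behind C5-C9.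

Last, the height. For the path we have just walked, the saddle point gives an 82.5 kcal/mol barrier in electronic energy above the minimum at the reactant end of the path at B3LYP-D3(BJ)/def2-SVP in the gas phase. A single-point energy on the same geometries yields an 83.1 kcal/mol barrier in electronic energy above the minimum at the reactant end of the path at ωB97M-V/def2-TZVP//B3LYP-D3(BJ)/def2-SVP in the gas phase.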